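Of the four ways of joining the diene `Brc1ccoc1` to the dienophile `O=C/C=C/C(F)(F)F`, can we single one out by its barrier?

Let us put the labels on the board: `Br[c:5]1[cH:4][cH:9]o[cH:3]1` and `O=C/[CH:6]=[CH:7]/C(F)(F)F`. In the five-membered ring, C5 carries the bromine, and C3 and C9 are the two carbons bonded to the ring oxygen. C3 is bonded to C5, and C9 to C4. In the other molecule, C6 carries the aldehyde group and C7 the trifluoromethyl group.

C3 and C9 each have to take a new bond, and there are two ways of matching them with C6 and C7. The para paths form C9-C6 and C3-C7, as in `Br[c:5]1[cH:4][cH:9]o[cH:3]1.O=C/[CH:6]=[CH:7]/C(F)(F)F>>O=C[C@H:6]1[C@@H:9]2O[C@@H:3]([C:5](Br)=[CH:4]2)[C@@H:7]1C(F)(F)F`. The meta paths form C9-C7 and C3-C6, as in `Br[c:5]1[cH:4][cH:9]o[cH:3]1.O=C/[CH:6]=[CH:7]/C(F)(F)F>>O=C[C@@H:6]1[C@H:3]2O[C@H:9]([CH:4]=[C:5]2Br)[C@H:7]1C(F)(F)F`. Each of these pairings goes by two names, endo and exo, so we have four paths on the board. On all of them, C4-C5 rises to a double bond, while C9-C4, C5-C3 and C6-C7 drop to a single bond. At each of the four transition states the reacting atoms form a ring of six atoms, and the aldehyde's carbonyl group is s-cis to the reacting C6-C7 double bond.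

What is open? How far has each new bond come, what barrier does each path have, and what sets the transition states apart? We take the paths one at a time, in the same manner each time. By bond order is meant the Wiberg bond order in the IAO basis, at B3LYP-D3(BJ)/def2-SVP.

We start with the endo para path, whose product is `O=C[C@@H:6]1[C@@H:7](C(F)(F)F)[C@H:3]2O[C@@H:9]1[CH:4]=[C:5]2Br`. At its saddle point, C9-C6 has covered 26% of the way to its product bond order at the transition state of the endo para path, and C3-C7 has covered 56% of the way to its product bond order. Now we need an energy scale: what follows is electronic energy at ωB97M-V/def2-TZVP on geometries from B3LYP-D3(BJ)/def2-SVP in the gas phase wherever nothing else is named, with each barrier counted from the separated molecules. The calculation arrives at a 14.0 kcal/mol barrier in electronic energy above the separated molecules at ωB97M-V/def2-TZVP//B3LYP-D3(BJ)/def2-SVP in the gas phase on the endo para path.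

Now the endo meta path, with product `O=C[C@H:6]1[C@H:7](C(F)(F)F)[C@H:9]2[CH:4]=[C:5](Br)[C@@H:3]1O2`. Here C9-C7 has covered 56% of the way to its product bond order at the transition state of the endo meta path, and C3-C6 has covered 28% of the way to its product bond order. This path has a 15.0 kcal/mol barrier in electronic energy above the separated molecules at ωB97M-V/def2-TZVP//B3LYP-D3(BJ)/def2-SVP in the gas phase on the endo meta path.

We turn to the exo para path, with product `O=C[C@@H:6]1[C@@H:7](C(F)(F)F)[C@@H:3]2O[C@H:9]1[CH:4]=[C:5]2Br`. We find that C9-C6 has covered 30% of the way to its product bond order at the transition state of the exo para path, and C3-C7 has covered 55% of the way to its product bond order. The optimised structure comes to a 15.4 kcal/mol barrier in electronic energy above the separated molecules at ωB97M-V/def2-TZVP//B3LYP-D3(BJ)/def2-SVP in the gas phase on the exo para path.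

That leaves the exo meta path, with product `O=C[C@H:6]1[C@H:7](C(F)(F)F)[C@@H:9]2[CH:4]=[C:5](Br)[C@H:3]1O2`. In this structure C9-C7 has covered 53% of the way to its product bond order at the transition state of the exo meta path, and C3-C6 has covered 34% of the way to its product bond order. It shows a 13.9 kcal/mol barrier in electronic energy above the separated molecules at ωB97M-V/def2-TZVP//B3LYP-D3(BJ)/def2-SVP in the gas phase on the exo meta path.

Now we can return to our opening question. The barrier in electronic energy above the separated molecules at ωB97M-V/def2-TZVP//B3LYP-D3(BJ)/def2-SVP in the gas phase of the endo para path and that of the exo meta path lie 0.1 kcal/mol apart, which counts as about the same. On the question of a single path, the exo meta path and the endo para path lie too close to name a winner. Across the four we have a range of 1.5 kcal/mol between the lowest and the highest value of the barrier in electronic energy above the separated molecules at ωB97M-V/def2-TZVP//B3LYP-D3(BJ)/def2-SVP in the gas phase in the series. Within the para pair, the barrier in electronic energy above the separated molecules at ωB97M-V/def2-TZVP//B3LYP-D3(BJ)/def2-SVP in the gas phase on the endo para path, 14.0 kcal/mol, is lower than that on the exo para path, 15.4 kcal/mol. Within the meta pair, the barrier in electronic energy above the separated molecules at ωB97M-V/def2-TZVP//B3LYP-D3(BJ)/def2-SVP in the gas phase on the exo meta path, 13.9 kcal/mol, is lower than that on the endo meta path, 15.0 kcal/mol.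

What about the transition states themselves? Which new bond has come further on each path? For the para pair, at the transition state of the endo para path, C9-C6 is less advanced than C3-C7, and at the transition state of the exo para path, C9-C6 is less advanced than C3-C7. For the meta pair, C9-C7 is further along than C3-C6 at the transition state of the endo meta path, and C9-C7 is further along than C3-C6 at the transition state of the exo meta path.

How evenly do the two bonds form? The para pair shows a synchronicity of 0.64 at the transition state of the endo para path and a synchronicity of 0.71 at the transition state of the exo para path. The meta pair shows a synchronicity of 0.67 at the transition state of the endo meta path and a synchronicity of 0.78 at the transition state of the exo meta path. And where along the path do these saddle points stand? In the calculation, the transition state is central in all four paths.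

Finally, we look at the four products, each with its oxygen bridge. In rising order of the reaction energy in electronic energy between the separate, relaxed molecules of the two sides at ωB97M-V/def2-TZVP//B3LYP-D3(BJ)/def2-SVP in the gas phase: the endo meta path, -18.1 kcal/mol, and the exo meta path, -18.0 kcal/mol, and the endo para path, -17.8 kcal/mol, and the exo para path, -17.2 kcal/mol, about the same.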